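`c1cc(-c2ccoc2)[n:6][c:5]([N:8]=[N+:7]=[N-:2])c1>>c1cc(-c2ccoc2)[n:6]2[n:2][n:7][n:8][c:5]2c1`

`CC(C)(C)Oc1ccc[c:5]([N:8]=[N+:7]=[N-:2])[n:6]1>>CC(C)(C)Oc1ccc[c:5]2[n:8][n:7][n:2][n:6]12`

Read from left to right, both reactions drawn here are of one class: each is an azide-tetrazole ring closure.

One group is changed between the two starting materials, and it hangs on the same ring carbon in both. The 3-furyl member carries a furan ring there, bonded through a furan carbon that is not attached to the furan oxygen. The tert-butoxy member carries a tert-butyl group held through an oxygen atom. The rest of the molecule is shared: a six-membered pyridine ring with ring nitrogen N6, and an azide group on C5, the ring carbon bonded to N6. The azide chain runs from C5 through N8 and N7 to the end nitrogen N2, with a formal plus charge on N7 and a formal minus charge on N2. In both reactions the new bond is N6-N2, and no bond breaks as drawn. C5-N8 gains double-bond character. The changed group sits on the other ring carbon bonded to N6: it stands on no reacting atom, but right next to one. Each product has a new five-membered ring of N6, N2, N7, N8 and C5, fused to the six-membered ring through the N6-C5 bond and drawn with no formal charges. The changed group stays on its carbon beside N6.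

At 1.0 kcal/mol or less a gap counts as too close to call; the kind of energy and the medium stay the same throughout: electronic energy, in the gas phase; for either member a barrier is the height above the reactant at its lowest located minimum; both levels use one set of geometries, optimised at B3LYP-D3(BJ)/def2-SVP.

At B3LYP/def2-SVP one finds a barrier of 20.7 kcal/mol for the 3-furyl member and of 26.0 kcal/mol for the tert-butoxy member; the gap is 5.3 kcal/mol, and the lower barrier is the 3-furyl member's.

At B3LYP-D3(BJ)/def2-SVP the barrier is 19.6 kcal/mol for the 3-furyl member and 25.1 kcal/mol for the tert-butoxy member: the 3-furyl member has the lower barrier, by 5.5 kcal/mol.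

The change from B3LYP/def2-SVP to B3LYP-D3(BJ)/def2-SVP moves the 3-furyl member's barrier by -1.1 kcal/mol and the tert-butoxy member's by -0.9 kcal/mol; the tert-butoxy member's barrier less the 3-furyl member's makes a gap of +5.3 kcal/mol before the change and of +5.5 kcal/mol after, a move of 0.2 kcal/mol.

Among 442 counted pairs that 386 reactions of the class form, the median size of a barrier's move is 0.6 kcal/mol, that of a gap's move 0.1 kcal/mol; 0.1 kcal/mol or less is the move of eight gaps in ten; among the 89 pairs with a called gap at B3LYP/def2-SVP the order is the same at B3LYP-D3(BJ)/def2-SVP for 82, the other way round for none and too close to call for 7; this pair is among those counted.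

Where a further pair of the class comes in, the gap at B3LYP/def2-SVP stands for the gap at B3LYP-D3(BJ)/def2-SVP, give or take 0.1 kcal/mol in eight cases of ten; against a gap's 0.1 kcal/mol, a barrier's own median move is 0.6 kcal/mol: twice as much or more; none of these numbers says how accurate either level is.

Here the gap moves by 0.2 kcal/mol, which is beyond the allowance of 0.1 kcal/mol; the 3-furyl member has the lower barrier at B3LYP/def2-SVP and at B3LYP-D3(BJ)/def2-SVP alike: the order holds.

How often such an estimate holds was counted on some computed cases of the class; for further cases it may hold less often.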